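What has to be known before any number is admitted? Start with what reacts: `Cc1[c:4]([O-:9])c2c(CC([C@H]2NC(=O)Cn2ccnc2)(C)C)c(C)c1.[CH3:1][Br:5]>>O=C(N[C@H]1c2c(CC1(C)C)c(cc(C)[c:4]2[O:9][CH3:1])C)Cn1ccnc1.[Br-:5]`. The step is a displacement of halide from an alkyl halide by an aryloxide. The forecaster pictured O9 attacking C1 from the backside, with bromide leaving from the opposite side.

How high should the barrier be? The forecaster reasoned that an anion and a polar molecule should gain much energy from their mutual attraction. It reasoned that a soft, delocalized aryloxide should keep the saddle point close to the separate molecules. The forecaster judged the amide's nitrogen-hydrogen group to be the decisive feature. It argued that this group could reach O9 and would make the separated anion less reactive. The forecaster expected that contact to be only partly kept as charge moved to bromide. That should push the saddle point above the isolated molecules. The forecaster assumed that the large substrate and its imidazole ring would offset this somewhat. It concluded that a positive barrier should remain.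

What about the two bonds at the saddle point? The forecaster reasoned that the step should release much energy, because a strong carbon-oxygen bond would form and bromide would be a very stable anion. It concluded that the transition state should be early to moderately early. The forecaster expected C1-Br5 to be stretched from its normal length and O9-C1 to remain long.

Which numbers can test all this?

Behind both geometries and energies stands OrbMol v2, which is a neural network potential. The scale is gas-phase electronic energy, from the separated molecules, if nothing else is said.

The height of the saddle point is the question to settle here, and the calculation arrives at a barrier that comes to 6.7 kcal/mol. The blind forecast of 4.0 kcal/mol for the barrier lay 2.7 kcal/mol too low. A single starting conformer underlies the barrier.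

What do the bonds look like at that saddle point? Charges and Wiberg bond orders stem from GFN2-xTB. The computation finds O9-C1 with a bond order of 0.34 at the saddle and C1-Br5 with a bond order of 0.56. Beside them stands C4-O9 with a bond order of 1.23.

Bond orders are one measure; what of the distances? Take the bond to the leaving bromide. The optimised structures give C1-Br5 measuring 1.95 Å at the reactant end of the path and C1-Br5 at 2.37 Å at the saddle point. The forecast of 2.28 Å for C1-Br5 lay 0.09 Å too short.

That leaves the new bond to oxygen, and the same structures supply both of the lengths needed for it: O9-C1 at 1.42 Å in the path's last minimum and O9-C1 at 2.01 Å at the saddle. The guess of 2.05 Å for O9-C1 ended up 0.04 Å too long. The potential imitates ωB97M-V in def2-TZVPD.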